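`c1(CN(C)C)cc(-c2nc3ncccc3o2)cc([c:7]1)N(C(c1ccc(c(c1)OC)OC)=O)C[CH:8]=[CH2:2]`

Next to the radical carbon C7 in `c1(CN(C)C)cc(-c2nc3ncccc3o2)cc([c:7]1)N(C(c1ccc(c(c1)OC)OC)=O)C[CH:8]=[CH2:2]>>c1c(c(OC)ccc1C(=O)N1C[C@@H:8]([CH2:2])[c:7]2c1cc(-c1oc3c(nccc3)n1)cc2CN(C)C)OC` stand two ring carbons: one bears the amide nitrogen, the other a dimethylaminomethyl group. The amide nitrogen also carries a dimethoxybenzoyl group and the allyl group. In that allyl group, C8 is the inner alkene carbon, bonded to the methylene carbon on the nitrogen, and C2 is the terminal methylene carbon. The drawing shows an attack of an aryl radical on an allyl group that makes a five-membered ring. As drawn, C8-C7 forms and no bond breaks, C2-C8 falls to a single bond, and the radical centre in the product is C2. Two questions about geometry are open from the drawing. How far apart are C7 and C8 at the transition state? And how does C2-C8 there compare with the same bond on either side of it? The alkene of the drawing shows C2-C8 at 1.33 Å at the path's start. Next comes C8-C7 at 2.31 Å at the saddle, beside C2-C8 at 1.35 Å in the transition structure. For the finished ring the computation shows a C8-C7 distance of 1.52 Å at the product end of the path, beside a C2-C8 length of 1.48 Å at the product end of the path. What remains is the energy: how high is the barrier, and where does the step finish? The neural network potential OrbMol v2 supplied both geometries and energies. For the energies, values are gas-phase electronic energy, measured from the minimum at the start of the path. The computation shows a 1.6 kcal/mol barrier. For the whole step it gives a reaction energy of -33.6 kcal/mol, between the two end minima. One initial conformer stands behind the barrier. The potential stands in for ωB97M-V in def2-TZVPD.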